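The forecaster could see the ring, the groups on it, which bonds change, the level and the medium. It could see no number of the calculation. The reaction as drawn is `CN(C)C(=O)[C:1]1=[C:9](C)[CH2:2][S@:4](=O)[O:8][CH2:7]1>>CN(C)C(=O)[C:1]([C:9](C)=[CH2:2])=[CH2:7].O=[S:4]=[O:8]`. As drawn, from left to right, this step is a retro-hetero-Diels-Alder loss of sulfur dioxide from a sultine to a diene.

What can be read from the drawing? The ring holds six atoms: C1, C9, C2, S4, O8 and C7. C9 bears a methyl group, C1 bears the dimethylamide group, and S4 carries one further oxygen outside the ring. Two ring bonds break, C2-S4 and C7-O8. In the drawn products C2-C9 and C1-C7 have each risen to a double bond, C9-C1 has dropped to a single bond, and O8-S4 has risen to a double bond.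

What could be inferred from that much, and how safely? The forecaster reasoned that the methyl group and the dimethylamide group should stabilize the developing diene. It reasoned that splitting into two molecules should ease the climb in free energy. The forecaster expected a barrier eased by both effects. On the geometry, the forecaster thought C2-S4 long and weak, and it expected that bond to be the more stretched at the transition state. The forecaster judged C7-O8 shorter and stiffer, so that bond should stretch less. The forecaster pictured both bonds partly broken and the diene unfinished at the transition state. It concluded that the transition state should be central.

Those are expectations, and each needs its own test. What happens to the carbon-sulfur bond? The optimised structures run from C2-S4 measuring 1.88 Å at the reactant end of the path to C2-S4 measuring 2.20 Å at the transition state. The forecast of 2.45 Å for C2-S4 was 0.25 Å too long.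

The same test goes to the carbon-oxygen bond. Here the optimised structures show C7-O8 measuring 1.45 Å at the reactant end of the path and C7-O8 measuring 2.02 Å at the transition state. The forecast of 2.02 Å for C7-O8 was exactly right, which counts as a hit. But the guess that C2-S4 would be the more stretched bond does not hold: C7-O8 has lengthened more.

A distance alone leaves open how much of a bond remains, so bond orders come next. The bond orders are of Wiberg's kind, in the IAO basis and the charges are IAO charges, at B3LYP-D3(BJ)/def2-SVP. What remains of the two breaking bonds? The saddle point carries a C2-S4 bond order of 0.46 at the transition state and a C7-O8 bond order of 0.36. And what of the carbon skeleton of the diene? There the calculation has a C2-C9 bond order of 1.33, a C1-C7 bond order of 1.43 and a C9-C1 bond order of 1.36. The sulfur end shows an O8-S4 bond order of 1.11.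

Those values still need a scale, from one end of the path to the other. C2-S4 has made 49% of its change in bond order, and C7-O8 has made 62% of its change in bond order. The two breaking bonds have made 55% of their change in bond order on average. The blind forecast that the transition state would be central holds: the saddle point is central. The path has a single stage.

What do the charges at the two ends of the carbon-oxygen bond do? The path starts with -0.57 e on O8 at the reactant end of the path and reaches -0.71 e on O8 at the transition state. At the other end it starts with -0.06 e on C7 at the reactant end of the path and reaches -0.12 e on C7 at the transition state.

One thing remains to be known: the energies. Here the level is ωB97M-V/def2-TZVP//B3LYP-D3(BJ)/def2-SVP in the gas phase, energies are told in free energy (harmonic, 1 M) and a barrier is measured from the reactant at its lowest located minimum, save where something else is named. How do the two sides of the reaction compare? The calculation has a -2.0 kcal/mol reaction energy at ωB97M-V/def2-TZVP//B3LYP-D3(BJ)/def2-SVP in the gas phase, in free energy (harmonic, 1 M), between the separate, relaxed molecules of the two sides. And how high is the pass between them? The step has a barrier of 21.9 kcal/mol at ωB97M-V/def2-TZVP//B3LYP-D3(BJ)/def2-SVP in the gas phase, in free energy (harmonic, 1 M), above the reactant at its lowest located minimum. The blind forecast of 27.0 kcal/mol for the barrier in free energy (harmonic, 1 M) above the reactant at its lowest located minimum at ωB97M-V/def2-TZVP//B3LYP-D3(BJ)/def2-SVP in the gas phase was 5.1 kcal/mol too high.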